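As drawn, the nitrile oxide `N#C[C:7]#[N+:2][O-:8]` carries a cyano group on C7, with N2 and the formally negative O8 completing the three-atom unit. Its partner `CC(=O)/[CH:1]=[CH:4]/N(C)C` has an acetyl group on C1 and a dimethylamino group on C4. In the product `CC(=O)[C@H:1]1[C:7](C#N)=[N:2][O:8][C@@H:4]1N(C)C` these atoms are joined in a five-membered ring. C7-C1 forms and O8-C4 forms, C7-N2 drops to a double bond, and C1-C4 drops to a single bond.

The forecaster reasoned that the dimethylamino group pushes electron density onto C1 while the acetyl group pulls it. It reasoned that the cyano group makes C7 electrophilic and that O8 stays the nucleophilic end. This pairing of the two partners should bring the barrier below that of a plain alkene. The forecaster thought that the s-cis arrangement would add little to it. For the reaction energy, the forecaster expected a large release from turning two pi bonds into two sigma bonds. It expected the loss of the alkene's push-pull conjugation and the adjacent ring substituents to temper that release, and it thought the cyano group's conjugation with the new double bond would help.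

On conventions, the level is ωB97M-V/def2-TZVP//B3LYP-D3(BJ)/def2-SVP in the gas phase and the energies are given in electronic energy, unless something else is named; a barrier is counted from the separated molecules. For the saddle point, whose reacting atoms form a ring of five atoms, the calculation gives a barrier of 7.6 kcal/mol in electronic energy above the separated molecules at ωB97M-V/def2-TZVP//B3LYP-D3(BJ)/def2-SVP in the gas phase. The blind forecast of 8.0 kcal/mol for the barrier in electronic energy above the separated molecules at ωB97M-V/def2-TZVP//B3LYP-D3(BJ)/def2-SVP in the gas phase was 0.4 kcal/mol too high, which counts as a hit. On the energy of the ring closure as a whole, the blind forecast of -38.0 kcal/mol for the reaction energy in electronic energy between the separate, relaxed molecules of the two sides at ωB97M-V/def2-TZVP//B3LYP-D3(BJ)/def2-SVP in the gas phase was 7.5 kcal/mol too high.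

The same saddle point can also be referred to another starting point. Taken from there, the computed value is a barrier of 14.5 kcal/mol in electronic energy above the complex of the two partners at ωB97M-V/def2-TZVP//B3LYP-D3(BJ)/def2-SVP in the gas phase. At the level of the geometries, counted from the complex of the two partners the barrier in electronic energy at B3LYP-D3(BJ)/def2-SVP in the gas phase is 8.5 kcal/mol higher than counted from the separated molecules. One caution: in a basis of this size each partner borrows the other's basis functions once the two are close, which lowers the complex and the transition state by a few kcal/mol against the separated molecules (basis-set superposition).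

What remains is the choice of level on fixed structures: keeping the structures of the saddle point and of the minima on both sides as B3LYP-D3(BJ)/def2-SVP gave them, the barrier in electronic energy above the separated molecules in the gas phase is 3.6 kcal/mol at B3LYP-D3(BJ)/def2-SVP, 7.2 kcal/mol at ωB97X-D/6-311+G(d,p), 7.3 kcal/mol at ωB97X-D/def2-SVP and 7.6 kcal/mol at ωB97M-V/def2-TZVP. Expressed as a shift, going from B3LYP-D3(BJ)/def2-SVP to ωB97X-D/def2-SVP//B3LYP-D3(BJ)/def2-SVP, in electronic energy in the gas phase, raises the barrier, counted from the separated molecules, by 3.7 kcal/mol. With the other basis set of that functional, going from B3LYP-D3(BJ)/def2-SVP to ωB97X-D/6-311+G(d,p)//B3LYP-D3(BJ)/def2-SVP, in electronic energy in the gas phase, raises the barrier, counted from the separated molecules, by 3.6 kcal/mol.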